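The groups at the reacting atoms can be read off the drawing: `C[C:4](=O)[C:6](N)(N)C[C:2](=O)[OH:3]>>N[C:6]1(N)C[C:2]1=O.C[C:4](=O)[OH:3]`.

A class here gathers steps in which the same bonds change; in this step a carbon-carbon bond forms, a carbon-oxygen bond forms, a carbon-carbon bond breaks and a carbon-oxygen bond breaks; its fellow members are steps that start from one molecule, from two public data sets, recomputed here. The sorting looks at the changing bonds and at which of them share an atom, at nothing beyond in the molecule; the members hold up to 10 non-hydrogen atoms.

What is the reactant, and what stands on each reacting atom? The molecule `C[C:4](=O)[C:6](N)(N)C[C:2](=O)[OH:3]` is one open chain carrying a ketone and a carboxylic acid. C6 is a saturated carbon with two amino groups, and its other two bonds run to the ketone carbon C4 and to a methylene group. C4 bears a methyl group and a carbonyl oxygen. The methylene group links C6 to C2, the carbon of the carboxylic acid, and C2 bears a carbonyl oxygen and the hydroxyl oxygen O3. O3 carries one hydrogen.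

Which bonds change? There are four, all in the same step. C6-C4 breaks and C2-O3 breaks. C6-C2 forms and C4-O3 forms.

What do the reacting atoms make at the saddle point? There they form a ring of four atoms: C6, C4, O3 and C2.

What comes out? The one molecule gives two. In `N[C:6]1(N)C[C:2]1=O` a new three-membered ring stands, made of C6, C2 and the methylene carbon. C6 bears its two amino groups on that ring, and C2 is now a ring ketone carbon with its carbonyl oxygen. The other product, `C[C:4](=O)[OH:3]`, is acetic acid, where C4 bears the methyl group, the carbonyl oxygen and O3 with its hydrogen.

In this class one molecule passes through the saddle point; its barriers here are measured from the minimum at the reactant end of the path, at B3LYP-D3(BJ)/def2-SVP, on that level's own geometries and harmonic frequencies, the gas ideal at 1 atm, 298.15 K. To the electronic barrier are added the changes in zero-point energy and thermal enthalpy and the entropy term, which is minus the temperature times the change in entropy. This step's barrier goes from 97.0 kcal/mol in electronic energy to 94.9 kcal/mol in free energy: by -2.1 kcal/mol. Over 92 counted steps of the class: a median correction of -4.9 kcal/mol, -6.5 kcal/mol to -2.4 kcal/mol for four in five; this step's correction lies over that range. The rule to carry over: electronic barrier less 4.9 kcal/mol gives the barrier in free energy, within 2.5 kcal/mol for at least four in five counted steps. Tried on this step: 97.0 kcal/mol with 4.9 kcal/mol taken off comes to 92.1 kcal/mol; the calculation gives 94.9 kcal/mol: 2.8 kcal/mol off, outside the margin.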